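In the reactant `N[C:4](N)=[C:1]1C[C:8]1(N)[NH2:9]`, C4 carries two amino groups and is joined by a double bond to C1, a member of a ring of three carbons. C8, a ring neighbour of C1, carries two amino groups as well, and N9 is the nitrogen of one of them. The third ring atom is an unsubstituted methylene carbon. The product is `N[C:4](N)([C:1]1=[C:8](N)C1)[NH2:9]`. In this drawing C4 bears three amino groups, C8 keeps one, and the double bond lies inside the ring of three carbons. One amino group has therefore passed from C8 to C4, with C1 between them. C4-N9 forms and C8-N9 breaks, while C1-C4 drops to a single bond and C8-C1 rises to a double bond.

At the saddle point the reacting atoms C4, C1, C8 and N9 form a ring of four atoms. This structure and the minima on both sides were optimised at B3LYP-D3(BJ)/def2-SVP, in the gas phase. Every other level here is a single point on those structures. How high is the barrier at each level, and how far does the number differ from one level to the next? What does the reaction energy come to at each? Unless something else is named, an energy here is an electronic energy at B3LYP-D3(BJ)/def2-SVP in the gas phase, and a barrier is counted from the minimum at the reactant end of the path.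

The single points come one at a time. Going from B3LYP-D3(BJ)/def2-SVP to B3LYP/def2-SVP//B3LYP-D3(BJ)/def2-SVP, in electronic energy in the gas phase, raises the barrier, counted from the minimum at the reactant end of the path, by 1.5 kcal/mol. The second single point comes next. Going from B3LYP-D3(BJ)/def2-SVP to ωB97M-V/def2-TZVP//B3LYP-D3(BJ)/def2-SVP, in electronic energy in the gas phase, lowers the barrier, counted from the minimum at the reactant end of the path, by 2.8 kcal/mol.

Now the barriers themselves, for a step that breaks one bond to nitrogen and makes another. Keeping the structures of the saddle point and of the minima on both sides as B3LYP-D3(BJ)/def2-SVP gave them, the barrier in electronic energy above the minimum at the reactant end of the path in the gas phase is 64.0 kcal/mol at B3LYP-D3(BJ)/def2-SVP, 65.5 kcal/mol at B3LYP/def2-SVP and 61.2 kcal/mol at ωB97M-V/def2-TZVP.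

The two ends of the step remain. The shift as written carries a reaction energy in electronic energy between the minima at the two ends of the path at B3LYP-D3(BJ)/def2-SVP in the gas phase that comes to 13.2 kcal/mol. Next comes a reaction energy in electronic energy between the minima at the two ends of the path at B3LYP/def2-SVP//B3LYP-D3(BJ)/def2-SVP in the gas phase that comes to 13.4 kcal/mol. The list closes with a reaction energy in electronic energy between the minima at the two ends of the path at ωB97M-V/def2-TZVP//B3LYP-D3(BJ)/def2-SVP in the gas phase that comes to 11.8 kcal/mol.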